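In `C[N+:5](C)([O-:4])[CH2:1][C:8]#[C:2]c1ccc(Cl)cc1>>C[N:5](C)[O:4][C:2](c1ccc(Cl)cc1)=[C:8]=[CH2:1]`, the bond to be made is C2-O4 and the bond to be broken is C1-N5. As drawn, from left to right, this step is a [2,3] shift of propargylamine N-oxides to O-allenyl hydroxylamines. The reactant, `C[N+:5](C)([O-:4])[CH2:1][C:8]#[C:2]c1ccc(Cl)cc1`, is a tertiary amine oxide. Its nitrogen N5 carries a formal positive charge and four substituents: two methyl groups, the oxygen O4 with a formal negative charge, and the methylene carbon C1 of a propargyl chain. C1 is joined to C8 by a single bond, and C8 is joined to C2 by a triple bond. C2, the other alkyne carbon, bears a phenyl ring with a chlorine in the para position. The chain from O4 to C2 runs through N5, C1 and C8. In the product, `[CH2:1]=[C:8]=[C:2]([O:4][N:5](C)C)c1ccc(Cl)cc1`, N5 and O4 are formally neutral, and O4 is bonded to C2. C8-C1 rises to a double bond and C2-C8 drops to a double bond, giving an allene that ends in the methylene carbon C1 and bears the oxygen and the aryl ring on C2. Electronic energies in the gas phase, barriers from the reactant at its lowest located minimum; both levels on geometries from B3LYP-D3(BJ)/def2-SVP. 13.8 kcal/mol at B3LYP/def2-SVP, 12.5 kcal/mol at B3LYP-D3(BJ)/def2-SVP: this step's barrier moves by -1.3 kcal/mol between the two. In its class 36 steps are computed alike, median move 0.0 kcal/mol; the middle eight tenths reach from -1.3 kcal/mol to +0.3 kcal/mol: this step lies at the lower edge of that span. In the median the class hardly moves, by 0.0 kcal/mol: what matters is the allowance; take what B3LYP/def2-SVP gives for the barrier of a next step computed alike, add the class's median, and the result estimates the B3LYP-D3(BJ)/def2-SVP barrier within an allowance of 1.3 kcal/mol: for eight of ten or more of the counted steps the allowance was enough. By themselves this step's two barriers differ by 1.3 kcal/mol; after the median is added the sum, 13.8 kcal/mol, stands 1.3 kcal/mol away, within the allowance. This step is one of the 36 steps counted. This step's barrier is better taken from ωB97M-V/def2-TZVP, which on the same geometries gives 22.2 kcal/mol.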